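In `C[C:2]1=[CH:9][CH:5]=[C:6](c2ccccc2)[CH2:10][S:4](=O)(=O)[CH2:1]1` the sulfur S4 carries two oxygens and stands between two methylene carbons, C1 and C10. C1 is attached to C2, which bears a methyl group, and C10 is attached to C6, which bears a phenyl ring. C9 and C5 link C2 to C6, with double bonds at C2-C9 and C5-C6. The molecule holds a seven-membered ring.

Written out, the step is `C[C:2]1=[CH:9][CH:5]=[C:6](c2ccccc2)[CH2:10][S:4](=O)(=O)[CH2:1]1>>C[C:2](/[CH:9]=[CH:5]\[C:6](c1ccccc1)=[CH2:10])=[CH2:1].O=[S:4]=O`. As drawn, from left to right, this step is a cheletropic loss of sulfur dioxide from a 2,7-dihydrothiepine 1,1-dioxide to a hexa-1,3,5-triene whose middle double bond is cis along the chain. The two bonds that break are C1-S4 and C10-S4, and S4 leaves with both of its oxygens. C2-C1, C5-C9 and C10-C6 rise to double bonds, while C9-C2 and C6-C5 drop to single bonds.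

From these structures one would expect the opening of the ring, the release of a very stable small molecule and conjugation across six carbons to give a negative reaction energy. The forecaster reasoned that the carbon-sulfur bonds of the sulfone were weak. It reasoned that free sulfur dioxide had very strong sulfur-oxygen bonds. The forecaster expected the methyl group on C2 and the phenyl group on C6 to lower the barrier slightly. It expected the saddle point to require clear lengthening of the carbon-sulfur bonds.

For the numbers that now enter, barriers are counted from the reactant at its lowest located minimum; unless something else is named they are given in electronic energy, in the gas phase, at ωB97M-V/def2-TZVP//B3LYP-D3(BJ)/def2-SVP. The climb to the saddle point of this step comes out as a 39.6 kcal/mol barrier in electronic energy above the reactant at its lowest located minimum at ωB97M-V/def2-TZVP//B3LYP-D3(BJ)/def2-SVP in the gas phase. The blind forecast of 32.0 kcal/mol for the barrier in electronic energy above the reactant at its lowest located minimum at ωB97M-V/def2-TZVP//B3LYP-D3(BJ)/def2-SVP in the gas phase was 7.6 kcal/mol too low.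

A second starting point is the end of the path itself, which yields a 39.6 kcal/mol barrier in electronic energy above the minimum at the reactant end of the path at ωB97M-V/def2-TZVP//B3LYP-D3(BJ)/def2-SVP in the gas phase.

Turning to the level of theory, keeping the structures of the saddle point and of the minima on both sides as B3LYP-D3(BJ)/def2-SVP gave them, the barrier in electronic energy above the reactant at its lowest located minimum in the gas phase is 23.2 kcal/mol at B3LYP-D3(BJ)/def2-SVP, 37.0 kcal/mol at M06-2X/def2-TZVP, 36.3 kcal/mol at PBE0-D3(BJ)/def2-TZVP, 38.3 kcal/mol at ωB97X-D/def2-TZVP and 39.6 kcal/mol at ωB97M-V/def2-TZVP. Taking the shifts in turn, going from B3LYP-D3(BJ)/def2-SVP to M06-2X/def2-TZVP//B3LYP-D3(BJ)/def2-SVP, in electronic energy in the gas phase, raises the barrier, counted from the reactant at its lowest located minimum, by 13.8 kcal/mol. Next, going from B3LYP-D3(BJ)/def2-SVP to PBE0-D3(BJ)/def2-TZVP//B3LYP-D3(BJ)/def2-SVP, in electronic energy in the gas phase, raises the barrier, counted from the reactant at its lowest located minimum, by 13.1 kcal/mol. Then, going from B3LYP-D3(BJ)/def2-SVP to ωB97X-D/def2-TZVP//B3LYP-D3(BJ)/def2-SVP, in electronic energy in the gas phase, raises the barrier, counted from the reactant at its lowest located minimum, by 15.1 kcal/mol.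

Continuum solvent enters at the end of this comparison. Going from the gas phase to a conductor-like polarizable continuum model of acetonitrile at B3LYP-D3(BJ)/def2-SVP, in electronic energy, moves the barrier, counted from the reactant at its lowest located minimum, by 0.0 kcal/mol, which counts as about the same, and going from the gas phase to the SMD (solvation model based on density) continuum model of acetonitrile at B3LYP-D3(BJ)/def2-SVP, in electronic energy, moves the barrier, counted from the reactant at its lowest located minimum, by 0.2 kcal/mol, which counts as about the same. Likewise, going from the gas phase to a conductor-like polarizable continuum model of toluene at B3LYP-D3(BJ)/def2-SVP, in electronic energy, moves the barrier, counted from the reactant at its lowest located minimum, by 0.1 kcal/mol, which counts as about the same, and going from the gas phase to the SMD (solvation model based on density) continuum model of toluene at B3LYP-D3(BJ)/def2-SVP, in electronic energy, moves the barrier, counted from the reactant at its lowest located minimum, by 0.1 kcal/mol, which counts as about the same.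

What remains is where the step leads. The path carries a reaction energy of 13.9 kcal/mol in electronic energy between the minima at the two ends of the path at B3LYP-D3(BJ)/def2-SVP in the gas phase. It also carries a reaction energy of 23.2 kcal/mol in electronic energy between the minima at the two ends of the path at ωB97M-V/def2-TZVP//B3LYP-D3(BJ)/def2-SVP in the gas phase. The products arrive at a reaction energy of 28.3 kcal/mol in electronic energy between the separate, relaxed molecules of the two sides at ωB97M-V/def2-TZVP//B3LYP-D3(BJ)/def2-SVP in the gas phase. The blind forecast of -12.0 kcal/mol for the reaction energy in electronic energy between the separate, relaxed molecules of the two sides at ωB97M-V/def2-TZVP//B3LYP-D3(BJ)/def2-SVP in the gas phase was 40.3 kcal/mol too low.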